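`C[Si](C)(C)[C:3](=[O:5])[CH:10]=[C:4]=[O:7].C1C[C:9](=[O:6])C1`

Reacting atoms and their neighbours come before anything else. C3 carries the trimethylsilyl group and a double bond to O5. Beside it stands C10, which bears one hydrogen, and then C4, the ketene carbon, with double bonds to C10 and O7. In the partner, C9 is the carbonyl carbon of a four-membered ring ketone, double-bonded to O6 and flanked by two ring methylene groups.

As drawn: `C[Si](C)(C)[C:3](=[O:5])[CH:10]=[C:4]=[O:7].C1C[C:9](=[O:6])C1>>C[Si](C)(C)[C:3]1=[CH:10][C:4](=[O:7])[O:6][C:9]2(CCC2)[O:5]1`

As drawn, from left to right, this step is a [4+2] cycloaddition of an alpha-oxoketene with a carbonyl compound to a 1,3-dioxin-4-one.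

Two bonds form: O5-C9 and C4-O6. In the drawn product, C3-C10 rises to a double bond, while O5-C3, C10-C4 and C9-O6 each drop to a single bond. The product has a six-membered ring that shares one carbon with the four-membered ring.

The forecaster reasoned that the in-plane lone pair on O6 would reach the in-plane pi system at C4 easily, so the barrier should be kept down. It expected C9 to be unusually electrophilic in the four-membered ring, which should help both the barrier and the driving force. The trimethylsilyl group on C3 should not raise the barrier much. The forecaster judged O6 only moderately nucleophilic, so it expected a barrier that would not vanish. It reasoned that two strong sigma bonds would replace a ketene pi bond and a carbonyl pi bond, and it expected a clearly downhill step.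

Now to how high the climb is. What follows is electronic energy at ωB97M-V/def2-TZVP on geometries from B3LYP-D3(BJ)/def2-SVP in the gas phase wherever nothing else is named, with each barrier counted from the separated molecules.

The saddle point has a barrier in electronic energy above the separated molecules at ωB97M-V/def2-TZVP//B3LYP-D3(BJ)/def2-SVP in the gas phase that comes to 1.6 kcal/mol. The blind forecast of 14.0 kcal/mol for the barrier in electronic energy above the separated molecules at ωB97M-V/def2-TZVP//B3LYP-D3(BJ)/def2-SVP in the gas phase was 12.4 kcal/mol too high. The same saddle point, taken from the complex, shows a barrier in electronic energy above the complex of the two partners at ωB97M-V/def2-TZVP//B3LYP-D3(BJ)/def2-SVP in the gas phase that comes to 9.8 kcal/mol.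

Zero-point energy comes in with a barrier in electronic energy with zero-point energy above the separated molecules at ωB97M-V/def2-TZVP//B3LYP-D3(BJ)/def2-SVP in the gas phase that comes to 3.5 kcal/mol. Enthalpy is next, with a barrier in enthalpy above the separated molecules at ωB97M-V/def2-TZVP//B3LYP-D3(BJ)/def2-SVP in the gas phase that comes to 2.7 kcal/mol. The harmonic treatment of free energy brings a barrier in free energy (harmonic, 1 atm) above the separated molecules at ωB97M-V/def2-TZVP//B3LYP-D3(BJ)/def2-SVP in the gas phase that comes to 17.6 kcal/mol. Going from electronic energy to free energy (harmonic, 1 atm) at B3LYP-D3(BJ)/def2-SVP in the gas phase raises the barrier, counted from the separated molecules, by 16.0 kcal/mol.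

The treatment of low modes after Grimme gives each vibration an entropy between that of a harmonic oscillator and that of a free rotor, closer to the rotor the softer the vibration, while zero-point energy and enthalpy stay harmonic. Treated that way, the saddle point has a barrier in free energy (low modes after Grimme, 1 atm) above the separated molecules at ωB97M-V/def2-TZVP//B3LYP-D3(BJ)/def2-SVP in the gas phase that comes to 17.4 kcal/mol.

The other standard state gives a barrier in free energy (harmonic, 1 M) above the separated molecules at ωB97M-V/def2-TZVP//B3LYP-D3(BJ)/def2-SVP in the gas phase that comes to 15.7 kcal/mol. With the Grimme treatment it gives a barrier in free energy (low modes after Grimme, 1 M) above the separated molecules at ωB97M-V/def2-TZVP//B3LYP-D3(BJ)/def2-SVP in the gas phase that comes to 15.5 kcal/mol.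

That leaves where the step leads. The path ends with a -25.3 kcal/mol reaction energy in electronic energy between the minima at the two ends of the path at ωB97M-V/def2-TZVP//B3LYP-D3(BJ)/def2-SVP in the gas phase. The same two minima show a -22.6 kcal/mol reaction energy in electronic energy between the minima at the two ends of the path at B3LYP-D3(BJ)/def2-SVP in the gas phase. The two sides have a -33.6 kcal/mol reaction energy in electronic energy between the separate, relaxed molecules of the two sides at ωB97M-V/def2-TZVP//B3LYP-D3(BJ)/def2-SVP in the gas phase. The blind forecast of -24.0 kcal/mol for the reaction energy in electronic energy between the separate, relaxed molecules of the two sides at ωB97M-V/def2-TZVP//B3LYP-D3(BJ)/def2-SVP in the gas phase was 9.6 kcal/mol too high.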